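`[CH2:5]=[CH:2][CH:9]=[CH2:4].C[N:6]=[O:3]>>C[N:6]1[CH2:5][CH:2]=[CH:9][CH2:4][O:3]1`

`F/[CH:4]=[CH:9]/[CH:2]=[CH2:5].C[N:6]=[O:3]>>C[N:6]1[CH2:5][CH:2]=[CH:9][C@H:4](F)[O:3]1`

The two reactions drawn here belong to one class: read from left to right, each is a hetero-Diels-Alder reaction of a diene with a heterodienophile.

Same in the hydrogen member and the fluoro member: the heterodienophile is nitrosomethane, with methyl on N6 and an N6-O3 double bond. The diene is a four-carbon chain running C5, C2, C9, C4, with double bonds at C5-C2 and C9-C4; in the hydrogen member it is butadiene. Two new bonds form in both: C5-N6 and C4-O3. C5-C2, C9-C4 and N6-O3 each drop to a single bond, and C2-C9 rises to a double bond. No atom leaves either molecule. The one change: the fluoro member has a fluorine on C4 where the hydrogen member has a hydrogen. That group sits directly on an atom that gains a bond. Both products are six-membered rings running N6, C5, C2, C9, C4, O3. In the fluoro member's product, fluorine and O3 share C4, a stereocentre as drawn.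

Either member's barrier starts from the separated molecules; the geometries come from B3LYP-D3(BJ)/def2-SVP for both levels; the barriers are told in electronic energy, in the gas phase; a gap is called only where it is larger than 1.0 kcal/mol. The members are compared by their exo transition states, and the endo ones are left out.

For the hydrogen member the barrier at M06-2X/def2-TZVP is 21.1 kcal/mol, for the fluoro member it is 20.2 kcal/mol: the two lie 0.9 kcal/mol apart, too close to call.

At ωB97M-V/def2-TZVP one finds a barrier of 21.9 kcal/mol for the hydrogen member and of 20.8 kcal/mol for the fluoro member: the two lie 1.1 kcal/mol apart, and the fluoro member has the lower barrier.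

Between M06-2X/def2-TZVP and ωB97M-V/def2-TZVP the two barriers move by +0.8 kcal/mol (the hydrogen member) and +0.6 kcal/mol (the fluoro member); the fluoro member's barrier less the hydrogen member's makes a gap of -0.9 kcal/mol before the change and of -1.1 kcal/mol after, a move of 0.2 kcal/mol.

Over 527 counted pairs, made of 530 reactions of this class, the sizes of the moves have these medians: 0.5 kcal/mol for a barrier, 0.2 kcal/mol for a gap; for eight of ten gaps the move is 0.4 kcal/mol or less; where the gap is called at M06-2X/def2-TZVP, in 379 pairs, the order holds at ωB97M-V/def2-TZVP in 361, turns in none and is too close to call in 18; this pair is among those counted.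

Turning to a further pair of the class, the gap at M06-2X/def2-TZVP carries over to ωB97M-V/def2-TZVP as it is, within 0.4 kcal/mol in eight cases of ten; a barrier by itself moves by 0.5 kcal/mol in the median, at least twice as far as a gap (0.2 kcal/mol); these numbers are on the change of level alone, not on how true either level is.

For this pair the gap's move is 0.2 kcal/mol: within the 0.4 kcal/mol of eight in ten; the order of the two is too close to call at M06-2X/def2-TZVP and called at ωB97M-V/def2-TZVP, with the fluoro member the lower.

How often such an estimate holds was counted on some computed cases of the class; for further cases it may hold less often.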